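Look at the structures as drawn before you touch an energy. The diene `C/[CH:2]=[CH:8]/[CH:4]=[CH:7]/Cl` carries a methyl group on C2 and a chlorine on C7, and those two atoms are its ends. The aldehyde `[O:3]=[CH:1]CF` offers C1 and O3, and a fluorine sits on the methylene next to C1. Here is the fluoro member: `C/[CH:2]=[CH:8]/[CH:4]=[CH:7]/Cl.FC[CH:1]=[O:3]>>C[C@@H:2]1[CH:8]=[CH:4][C@H:7](Cl)[O:3][C@H:1]1CF`. Which bonds must change? C2-C1 and C7-O3 form, so a ring of six atoms closes, and C1-O3, C2-C8 and C4-C7 drop to single bonds while C4-C8 rises to a double bond.

Now the one change. The second member keeps the diene and takes the aldehyde `CN(C)C(=O)C[CH:1]=[O:3]`. A dimethylcarbamoyl group replaces the fluorine on that same methylene. Neither group stands on an atom that gains a bond; each stands on the carbon next to C1.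

What would you guess from that alone? The forecaster reasoned that the barrier would be set mainly by how electrophilic C1 was. It expected the fluorine to pull density off the methylene and from there off C1. The forecaster judged the pull of the dimethylcarbamoyl group to be softer, since the amide nitrogen would feed electrons back into its carbonyl. The forecaster expected the fluoro member to have the lower barrier, and it guessed a size for the gap.

Here the level is ωB97M-V/def2-TZVP//B3LYP-D3(BJ)/def2-SVP in the gas phase, energies are told in electronic energy and a barrier is measured from the separated molecules, save where something else is named. The members are compared by their exo transition states, and the endo ones are left out. The blind forecast that the fluoro member would have the lower barrier does not hold: the barrier in electronic energy above the separated molecules at ωB97M-V/def2-TZVP//B3LYP-D3(BJ)/def2-SVP in the gas phase for the dimethylcarbamoyl member, 22.1 kcal/mol, is lower than that for the fluoro member, 25.7 kcal/mol. As for the size of that gap, the blind forecast of 2.0 kcal/mol for the gap by which the fluoro member would lie below the other, both barriers taken in electronic energy above the separated molecules at ωB97M-V/def2-TZVP//B3LYP-D3(BJ)/def2-SVP in the gas phase, came out 5.6 kcal/mol too large. What does the swap of groups come to, in one line? The barrier in electronic energy above the separated molecules at ωB97M-V/def2-TZVP//B3LYP-D3(BJ)/def2-SVP in the gas phase of the dimethylcarbamoyl member lies 3.6 kcal/mol below that of the fluoro member.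

Now turn to the two transition states. The varied group stands next to C1. The bond to ask about is C2-C1, the one that C1 forms. C2-C1 at the transition state of the fluoro member, 2.07 Å, is longer than that bond at the transition state of the dimethylcarbamoyl member, 2.03 Å. What about the other new bond, C7-O3? You find C2-C1 at 2.07 Å and C7-O3 at 2.01 Å at the transition state of the fluoro member and C2-C1 at 2.03 Å and C7-O3 at 2.01 Å at the transition state of the dimethylcarbamoyl member. By bond order is meant the Wiberg bond order in the IAO basis, at B3LYP-D3(BJ)/def2-SVP. With that settled, how far has each bond come? The two members are about the same in the C7-O3 distance, the share of its change in bond order that C2-C1 has made and the share of its change in bond order that C7-O3 has made, all at the transition state. Where on the path do the two saddle points stand? The transition state is central in both members.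

And where does the step end? The reaction energy in electronic energy between the separate, relaxed molecules of the two sides at ωB97M-V/def2-TZVP//B3LYP-D3(BJ)/def2-SVP in the gas phase for the fluoro member, -33.3 kcal/mol, and that for the dimethylcarbamoyl member, -32.7 kcal/mol, are about the same. One more look at the two barriers closes the case, for you to weigh beside the gap above. The barrier in electronic energy above the separated molecules at B3LYP-D3(BJ)/def2-SVP in the gas phase for the fluoro member, 19.3 kcal/mol, is higher than that for the dimethylcarbamoyl member, 15.3 kcal/mol.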